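Which bonds have to be made and broken to reach the product in `C[Si](C)(C)[N:7]=[N+:5]=[N-:9].C/[CH:6]=[CH:3]/[N+](=O)[O-]>>C[Si](C)(C)[N:7]1[N:5]=[N:9][C@H:6](C)[C@H:3]1[N+](=O)[O-]`, and what barrier does the step have?

As drawn, from left to right, this step is a 1,3-dipolar cycloaddition of an azide to an alkene.

The bonds to make are N7-C3 and N9-C6, and each is a new bond between the two molecules. No bond breaks outright. N7-N5 drops to a single bond, and C3-C6 drops to a single bond. N5-N9 is drawn as a double bond on both sides of the arrow.

Now look at what carries those atoms. The azide is trimethylsilyl azide, a chain of three nitrogens with N7 at one end, N5 in the middle and N9 at the other end. N7 carries the silicon, and the silicon carries three methyl groups. As drawn, N5 has a formal positive charge, N9 has a formal negative charge, and N7 has no formal charge.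

The alkene is a propene with a nitro group on its end carbon. C3 bears the nitro group and one hydrogen, while C6 bears the methyl group and one hydrogen. The nitro and methyl groups stand trans across C3-C6. The nitro group is drawn with formal charges of its own, and none of its bonds changes.

The pairing is therefore fixed by the drawing: the silicon-bearing N7 joins the nitro-bearing C3, and the terminal N9 joins the methyl-bearing C6. The product has a new ring running through N7, N5, N9, C6 and C3, with N5-N9 as its double bond and no formal charge on N5 or N9. N7 now bears the silicon, N5 and C3.

Barriers from the separated molecules, in electronic energy, in the gas phase, on geometries optimised at B3LYP-D3(BJ)/def2-SVP.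

From B3LYP/def2-SVP to B3LYP-D3(BJ)/def2-SVP this step's barrier goes from 21.8 kcal/mol to 12.4 kcal/mol: by -9.4 kcal/mol.

Its class, 443 steps computed alike, has a median of -7.8 kcal/mol for that change, with eight of ten from -9.4 kcal/mol to -6.3 kcal/mol: this step lies at the lower edge of that span.

Add the class's median to a barrier at B3LYP/def2-SVP: in eight of ten or more of these steps the sum lay within 1.6 kcal/mol of the barrier at B3LYP-D3(BJ)/def2-SVP; on a next step of the class allow for as much.

On this step itself 21.8 kcal/mol with the median added gives 14.0 kcal/mol, 1.6 kcal/mol from the 12.4 kcal/mol at B3LYP-D3(BJ)/def2-SVP: within that allowance.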